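`CC(=O)[C:6]1=[C:9](C)[N:2](C)[C:3](=[O:7])[C:10]1=[O:1]>>CC(=O)[C:6](/[C:9](C)=[N:2]/C)=[C:10]=[O:1].[C-:3]#[O+:7]`

`C[Si](C)(C)[C:6]1=[C:9](C)[N:2](C)[C:3](=[O:7])[C:10]1=O>>C[Si](C)(C)[C:6](/[C:9](C)=[N:2]/C)=[C:10]=O.[C-:3]#[O+:7]`

The two reactions drawn here belong to one class: read from left to right, each is a loss of carbon monoxide from a pyrrole-2,3-dione to an imidoylketene.

The two structures differ at one position: C6 carries an acetyl group in the acetyl member and a trimethylsilyl group in the trimethylsilyl member. Each reactant is a five-membered ring of four carbons and one nitrogen, with a methyl group on the nitrogen and a methyl group on the ring carbon next to it. In the labels of the drawing, the ring runs C6, C9, N2, C3, C10 and back to C6; C6 and C9 share the ring's double bond, and C3 and C10 each bear a carbonyl oxygen, O7 on C3. In both members two bonds break, N2-C3 and C3-C10, and no bond forms between atoms that were apart. C3 leaves the ring with O7, and C3-O7 becomes the triple bond of carbon monoxide. In the open chain, N2-C9 rises to a double bond, C6-C9 drops to a single bond and C10-C6 rises to a double bond. The changed group stands on C6, an atom on neither broken bond and directly bonded to C10, which loses its bond to C3. The products are carbon monoxide and an open-chain ketene: C10 keeps its oxygen and is doubly bonded to C6, which holds the changed group and the imine carbon C9.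

No structure is optimised anew for the other kind of energy: geometries and harmonic frequencies are those of B3LYP-D3(BJ)/def2-SVP; a gap is called only where it is larger than 1.0 kcal/mol; the level and the medium stay the same throughout: B3LYP-D3(BJ)/def2-SVP, in the gas phase; either member's barrier starts from the reactant at its lowest located minimum; a free energy here means 298.15 K and an ideal gas at 1 atm for every molecule.

In electronic energy, the acetyl member has a barrier of 50.4 kcal/mol and the trimethylsilyl member one of 46.2 kcal/mol; the trimethylsilyl member's is the lower by 4.2 kcal/mol.

For the acetyl member the barrier in free energy is 45.3 kcal/mol, for the trimethylsilyl member it is 42.0 kcal/mol; between the two lies a gap of 3.3 kcal/mol, the trimethylsilyl member being the lower.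

The acetyl member's barrier moves by -5.1 kcal/mol from electronic energy to free energy, the trimethylsilyl member's by -4.2 kcal/mol: the gap (the trimethylsilyl member's barrier less the acetyl member's) goes from -4.2 kcal/mol to -3.3 kcal/mol and so moves by 0.9 kcal/mol.

Over 202 counted pairs, made of 139 reactions of this class, by size, the median move is 4.6 kcal/mol for a barrier and 0.3 kcal/mol for a gap, and eight gaps of ten move by 0.8 kcal/mol or less; of the 139 pairs whose gap is called in electronic energy, the order is kept in free energy by 133, turned round by none and too close to call for 6; this pair is one of those counted.

With a further pair of the class in view, the estimate of the gap in free energy is the gap in electronic energy, to within 0.8 kcal/mol in eight cases of ten; a barrier by itself moves by 4.6 kcal/mol in the median, at least twice as far as a gap (0.3 kcal/mol); these numbers are on the change of the kind of energy alone, not on how true the harmonic treatment is.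

The gap of this pair moves by 0.9 kcal/mol, which lies beyond the 0.8 kcal/mol of eight in ten; the order of the two holds, with the trimethylsilyl member the lower in electronic energy as in free energy.

How often such an estimate holds was counted on some computed cases of the class; for further cases it may hold less often.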